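The forecaster's first thought on seeing `CO[C@@H:1]([CH:8]=[CH2:7])[C@@H:4](C(F)(F)F)[CH:3]=[CH2:5]>>CO/[CH:1]=[CH:8]\[CH2:7][CH2:5]/[CH:3]=[CH:4]\C(F)(F)F` was that the methoxy group would weaken the bond that has to break. The step drawn here, read from left to right, is a Cope rearrangement. Read off the drawing, C1 carries the methoxy group and one vinyl arm, made of C8 and C7, and C4 carries the trifluoromethyl group and the other vinyl arm, made of C3 and C5. The six atoms C7, C8, C1, C4, C3 and C5 run as one unbroken chain in the reactant. C1-C4 breaks and C7-C5 forms, joining the far ends of the two arms. C8-C1 rises to a double bond, and so does C4-C3, while C7-C8 and C3-C5 each drop to a single bond. The product is an open chain with the methoxy group on one alkene, the trifluoromethyl group on the other, and the two methylene groups C7 and C5 in the middle.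

The forecaster reasoned that the methoxy group on C1 would act as a donor and would steady the partial positive or radical character that would build up at that carbon. It reasoned that the trifluoromethyl group on C4 would act as a strong acceptor, and that the two groups would work as a push-pull pair to loosen C1-C4 further. The barrier was expected to sit below that of the unsubstituted parent. The forecaster judged that the substituents would favour dissociative character, and that C1-C4 would be stretched considerably while C7-C5 would still be long. The forecaster concluded that the overall geometry would resemble neither end strongly, and that the transition state would be central.

Now to the height of the climb. For all that comes next, unless something else is named, barriers are counted from the minimum at the reactant end of the path and given in free energy (low modes after Grimme, 1 atm), in the gas phase, at M06-2X/def2-TZVP//B3LYP-D3(BJ)/def2-SVP. For this step the calculation gives a 32.6 kcal/mol barrier at M06-2X/def2-TZVP//B3LYP-D3(BJ)/def2-SVP in the gas phase, in free energy (low modes after Grimme, 1 atm), above the minimum at the reactant end of the path. The blind forecast of 28.0 kcal/mol for the barrier in free energy (low modes after Grimme, 1 atm) above the minimum at the reactant end of the path at M06-2X/def2-TZVP//B3LYP-D3(BJ)/def2-SVP in the gas phase turned out 4.6 kcal/mol too low. For the whole step, the balance is a reaction energy of -3.3 kcal/mol at M06-2X/def2-TZVP//B3LYP-D3(BJ)/def2-SVP in the gas phase, in free energy (low modes after Grimme, 1 atm), between the minima at the two ends of the path. On the course of the path, the path runs in one stage.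

At the saddle point the six reacting atoms form a ring, laid out roughly as in the chair form of cyclohexane and not as in its boat form. The bond that has to go is the place to start. In the optimised structures it appears as C1-C4 at 1.56 Å at the reactant end of the path and C1-C4 at 2.16 Å at the transition state. The forecast of 2.05 Å for C1-C4 turned out 0.11 Å too short, which counts as a hit. The forming bond finishes as C7-C5 at 1.55 Å at the product end of the path, and the saddle point has C7-C5 at 2.21 Å at the transition state. The forecast of 2.25 Å for C7-C5 turned out 0.04 Å too long, which counts as a hit. Side by side, C7-C5 at the transition state, 2.21 Å, is longer than C1-C4, 2.16 Å.

Bond orders give a second reading of the same bonds, and here charges are IAO charges and bond orders are Wiberg bond orders in the IAO basis, at B3LYP-D3(BJ)/def2-SVP. The two sigma bonds in play show a bond order of 0.38 for C7-C5 at the transition state and a bond order of 0.40 for C1-C4. The two bonds that end up double in the drawing stand at a bond order of 1.35 for C8-C1 and a bond order of 1.37 for C4-C3. The two that end up single stand at a bond order of 1.51 for C7-C8 and a bond order of 1.52 for C3-C5.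

The charges can be read in pairs. The atom with the methoxy group shows a charge of 0.10 e on C1 at the reactant end of the path beside a charge of 0.09 e on C1 at the transition state. The atom with the trifluoromethyl group shows a charge of -0.16 e on C4 at the reactant end of the path beside a charge of -0.22 e on C4 at the transition state. The methylene end of the arm on the methoxy side shows a charge of -0.28 e on C7 at the reactant end of the path beside a charge of -0.24 e on C7 at the transition state. The methylene end of the other arm shows a charge of -0.29 e on C5 at the reactant end of the path beside a charge of -0.27 e on C5 at the transition state.

How far has each bond come at the saddle point? C7-C5 stands at 39% of its change in bond order, and C1-C4 stands at 57% of its change in bond order. The two forming and breaking bonds have made 48% of their change in bond order on average. The blind forecast that the transition state would be central holds: the transition state is central.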